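Two molecules are drawn in `C[CH3:9].[H]/N=[C:2](\C)[NH2:8]>>[H]/N=[C:2](\C)[CH2:9]C.[NH3:8]`: a two-carbon alkane and an amidine whose central carbon carries a methyl group, an imine nitrogen and an amino group. An ethyl group replaces the amino group, which departs as ammonia. C2-C9 forms, N8-H9 forms, C9-H9 breaks and C2-N8 breaks; the four reacting atoms close a ring of four at the transition state. In the naming of the two molecules, partner A is `C[CH3:9]`, which bears H9 and C9, and partner B is `[H]/N=[C:2](\C)[NH2:8]`, which bears C2 and N8. In the computed path, each end of the path is one complex in which the molecules lie side by side.

Bond by bond, the Wiberg order (IAO basis, at B3LYP-D3(BJ)/def2-SVP) at the reactant end of the path, then at the transition state, then at the product end: C2-C9 0.00, 0.33, 1.00; N8-H9 0.00, 0.66, 0.94; C9-H9 0.96, 0.17, 0.00; C2-N8 1.16, 0.85, 0.00. C9-H9 is a bond from a methyl carbon of the alkane to one of its hydrogens, C2-N8 the single bond from the amidine carbon to its amino nitrogen, and of the bonds that form or break, C9-H9, which breaks, has come furthest at the transition state, 82% of its change in bond order, and C2-N8, which breaks, least, 27%. The alkane holds the carbon-hydrogen bond that is given up, the amidine the amino group that leaves, and to reach its shape at the transition state partner A needs 68.5 kcal/mol of electronic energy and partner B 19.5 kcal/mol at B3LYP-D3(BJ)/def2-SVP in the gas phase: the larger part of the distortion is partner A's. Beside these costs the calculation finds an electronic interaction energy of -8.3 kcal/mol between the two distorted partners at the transition state at B3LYP-D3(BJ)/def2-SVP in the gas phase.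

The IAO charges on the named atoms, at B3LYP-D3(BJ)/def2-SVP, in e, again at the reactant end of the path, the transition state and the product end: C9 -0.37, -0.54, -0.25; H9 0.12, 0.29, 0.23; N8 -0.49, -0.38, -0.71; C2 0.28, 0.26, 0.21. C9 is the alkane carbon that ends up bonded to the amidine carbon, N8 the amino nitrogen that ends up in ammonia, and at the transition state C9 is more negative than at the reactant end of the path, by 0.17 e, and than at the product end, by 0.29 e; at the transition state N8 is more positive than at the reactant end of the path, by 0.11 e, and than at the product end, by 0.33 e. H9 is the hydrogen that passes from the alkane carbon to the amino nitrogen, and on the way to the transition state H9 has become more positive by 0.17 e: the largest such shift among the named atoms. The Wiberg orders of an atom's own changing bonds, summed at the reactant end of the path, then at the transition state, then at the product end: C9 (C2-C9 and C9-H9): 0.96, 0.50, 1.00, with its lowest value at the transition state; N8 (N8-H9 and C2-N8): 1.16, 1.51, 0.94, with its highest value at the transition state; H9 (N8-H9 and C9-H9): 0.96, 0.83, 0.94, with its lowest value at the transition state. Lowest at the transition state, by 0.10 or more against both ends, in 95, neither lowest nor highest by that much in 5, highest in 0: that is how the sum of the orders of an atom's changing bonds stands in every 100 named atoms, in the steps computed for this set as this one was, that have two or more such bonds and are more negative at the transition state than at either end of the path; C9 is among the 95 with the lowest sum at the transition state. For this exchange of the amino group against the ethyl group the computed path has a barrier in electronic energy above the separated molecules at ωB97M-V/def2-TZVP//B3LYP-D3(BJ)/def2-SVP in the gas phase that comes to 85.0 kcal/mol.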